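The reacting atoms of `C/[C:2]([C:1](=O)[C@H:3](C)N)=[CH:9]\N>>C[C:2](=[C:1]=O)[C@H:9](N)[C@H:3](C)N` carry an oxygen, two amino groups and two methyl groups. Its class: steps of two public data sets, computed anew, in which bonds between the same elements form, break and change their order in the same pattern. The reactant is an open chain with a ketone in the middle. C1 is the carbonyl carbon, with its oxygen on a double bond and a carbon neighbour on each side. On one side lies C2, which bears a methyl group and is one end of a carbon-carbon double bond. The other end of that double bond is C9, which bears one hydrogen and an amino group. On the other side of C1 lies C3, a stereocentre with one hydrogen, a methyl group and an amino group. In the reactant, C3 stands three bonds from C9, with C1 and C2 between them. The change is a shift of C3 from C1 to C9, along the stretch of three carbons C1, C2 and C9. C3 takes its hydrogen, its methyl group and its amino group with it. The bond C3-C9 forms and the bond C3-C1 breaks. C1-C2 rises to a double bond, and C2-C9 drops to a single bond. At the saddle point the reacting atoms form a ring of four atoms: C1, C2, C9 and C3. The product, `C[C:2](=[C:1]=O)[C@H:9](N)[C@H:3](C)N`, is a ketene: C1 now has double bonds to both C2 and its oxygen. C9 now bears C3 beside its hydrogen and its amino group, and as drawn it is a new stereocentre bonded to C3. Both barriers are electronic energies in the gas phase, counted from the minimum at the reactant end of the path, on geometries from B3LYP-D3(BJ)/def2-SVP. Between B3LYP/def2-SVP and B3LYP-D3(BJ)/def2-SVP this step's barrier moves by -0.8 kcal/mol: from 73.1 kcal/mol to 72.3 kcal/mol. The 808 steps of its class computed alike show -0.4 kcal/mol in the median for that change, eight of ten between -1.4 kcal/mol and +0.4 kcal/mol: this step lies inside that span. The class's median move, -0.4 kcal/mol, is small: what counts on a next step of this class computed alike is the allowance: the barrier at B3LYP/def2-SVP with the median added came within 1.0 kcal/mol of the barrier at B3LYP-D3(BJ)/def2-SVP in eight of ten or more of these steps. This step's own sum, 72.7 kcal/mol, misses its barrier at B3LYP-D3(BJ)/def2-SVP by 0.4 kcal/mol: within the allowance; with nothing added the two barriers lie 0.8 kcal/mol apart; this step is itself among the 808 steps counted.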